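The forecaster's first thought on these structures: the carboxyl carbon should be a poor place for a hydrogen that leaves nitrogen. I hold on to that and read the drawing myself before going on.

The reactant is `C[N:9]([NH2:2])[CH:7](C)[C:6](=O)O`. C7 carries a methyl group, the carboxyl carbon C6 and the nitrogen N9. N9 carries a methyl group and the terminal nitrogen N2. H2 sits on N2. The products are `[H]/[N:2]=[N+:9](/C)[CH-:7]C` and `O=[CH:6]O`. In the products C6 holds the former H2 and has no bond to C7. I write the changes down. C7-C6 breaks. N2-H2 breaks. C6-H2 forms. The reacting atoms N2, N9, C7, C6 and H2 make a ring of five at the transition state. The first product is drawn with a plus on N9 and a minus on C7.

Now the forecaster's reasoning. The forecaster argued that C6 would take up H2 only once it had largely come off C7. It also reasoned that the small ring would force a bent hydrogen transfer. The methyl groups were thought to help the charge-separated product only slightly. On these points the forecaster expected a very costly barrier. For C7-C6 the forecaster expected a strong stretch, since it thought that C6 would need electron density from the cleavage to accept H2. For N2-H2 the forecaster pictured a hydrogen in mid-flight, and it expected a bond lengthened but not gone. The forecaster judged that the products should lie well above the reactant, and it reasoned that the transition state should therefore look like them. With the heavy-atom bond so stretched, the forecaster concluded that the transition state would be late.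

That is the forecast. I turn to the computed numbers.

The RGD1 data set reports no path followed from this saddle point at a DFT level; it assigned the saddle point to this reaction with a trained classifier. The saddle point and the energies are the set's: electronic energies at B3LYP-D3/TZVP in the gas phase, each side as the set optimised it, each molecule on its own. Ours, at B3LYP-D3(BJ)/def2-SVP on the set's geometries, are the bond orders (Wiberg, IAO basis) and the IAO charges.

I take geometry before energy. The carbon-carbon bond comes up as C7-C6 at 2.34 Å at the transition state. On that distance: the forecast of 2.30 Å for C7-C6 is 0.04 Å shorter than the calculated value and counts as a hit. Next the bond from nitrogen to hydrogen, which the optimised saddle point has as N2-H2 at 1.29 Å. The forecast of 1.30 Å for N2-H2 is 0.01 Å longer than the calculated value and counts as a hit. The new bond completes the ring, with C6-H2 at 1.44 Å.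

Now the energies. The products stand at a reaction energy that comes to 36.7 kcal/mol. For the way back I note an 18.6 kcal/mol reverse barrier above the separate products. The forward climb comes out as a 55.3 kcal/mol barrier above the reactant. For this height, the blind forecast of 80.0 kcal/mol for the barrier lies 24.7 kcal/mol over the calculated value.

How far has each bond come? I check them one at a time. C7-C6 has made 69% of its change in bond order at the transition state. N2-H2 has made 46% of its change in bond order. C6-H2 has made 49% of its change in bond order. Comparing the two breaking bonds, at the transition state, N2-H2 is less advanced than C7-C6, because the bond order of C7-C6 at the transition state, 0.29, is smaller than that of N2-H2, 0.49. The skeleton of the dipole shows C7-N9 with a bond order of 1.37 at the transition state and N9-N2 with a bond order of 1.14. I also note a synchronicity of 0.87 at the transition state. One figure covers the three bonds: on average the three forming and breaking bonds stand at 55% of their change in bond order at the transition state. As to where the saddle point sits between the two sides, the blind forecast that the transition state would be late does not hold: the transition state is central.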